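Student: In `[H]/N=[N:7]/[CH:1](C)C.N[CH:6]=[O:8]>>[H]/N=[N:7]\[CH:6](N)[O:8][CH:1](C)C`, which bonds change, and how far does the barrier of this step depend on the kind of calculation?

Tutor: N7-C6 forms, C1-O8 forms, C1-N7 breaks, and C6-O8 drops to a single bond. A class means here the same pattern of bonds that form, break or change their order, between the same elements; its members are steps of two public data sets, computed anew.

Take the molecule on the left. It is a diazene: two nitrogens joined by a double bond, with a hydrogen on the terminal nitrogen and an isopropyl group on the other nitrogen, N7. The carbon of that group that is attached to N7 is C1, and it also bears one hydrogen and two methyl groups. N7 has two neighbours as drawn, the terminal nitrogen and C1.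

The molecule on the right is formamide. Its carbon, C6, bears a hydrogen and an amino group and is doubly bonded to its oxygen, O8, which has no other neighbour. Neither molecule contains a ring, and neither carries a formal charge.

Each molecule brings one of the changing bonds to the step: C1-N7 comes from the diazene and C6-O8 from formamide. At the saddle point, the reacting atoms C1, N7, C6 and O8 form a ring of four atoms. The hydrogen and the two methyl groups on C1 stay where they are, as do the hydrogen and the amino group on C6, and the nitrogen-nitrogen double bond is drawn double on both sides.

The product is an open chain. C6 is now a saturated carbon bearing hydrogen, the amino group, O8 and N7. O8 is an ether oxygen linking C6 to C1, and the isopropyl group sits on oxygen in place of nitrogen.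

Both barriers are electronic energies in the gas phase, counted from the separated molecules, on geometries from B3LYP-D3(BJ)/def2-SVP. -1.9 kcal/mol: by so much this step's barrier moves from M06-2X/def2-TZVP, 70.5 kcal/mol, to ωB97M-V/def2-TZVP, 68.6 kcal/mol. For that change the class's median is -1.0 kcal/mol over 121 steps computed alike; eight of ten lie between -2.4 kcal/mol and -0.1 kcal/mol; this step lies inside that span. What to allow for on a next step of this class computed alike: 1.4 kcal/mol around the barrier at M06-2X/def2-TZVP with the class's median added, as in eight of ten or more of these steps. This step's own sum, 69.5 kcal/mol, misses its barrier at ωB97M-V/def2-TZVP by 0.9 kcal/mol: within the allowance; taken as it is, the barrier at M06-2X/def2-TZVP misses that at ωB97M-V/def2-TZVP by 1.9 kcal/mol; this step is itself among the 121 steps counted.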